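Look at what hangs on the reacting atoms in `C[C:9](=O)[NH:3][C@H:6](C)O`. N3 carries one hydrogen and sits between two carbons. On one side is C9, the carbonyl carbon of an acetyl group. On the other side is C6, which bears a methyl group, a hydroxyl group and the hydrogen H6. So C6 carries nitrogen and oxygen on the same carbon.

The products are `[H]/[N:3]=[C:6](\C)O` and `C[CH:9]=O`. To reach them, H6 has to move from C6 to C9. C9-H6 forms, C6-H6 breaks, N3-C9 breaks, and C6-N3 rises to a double bond. The acetyl carbon leaves with that hydrogen as `C[CH:9]=O`, while N3 and C6 stay joined in `[H]/[N:3]=[C:6](\C)O`, with the hydroxyl group still on C6. All of this happens in the same step, and at the saddle point the reacting atoms C9, N3, C6 and H6 form a ring of four atoms.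

The saddle point and the minima on both sides were optimised at B3LYP-D3(BJ)/def2-SVP. Two other levels are single points on those same geometries: B3LYP/def2-SVP, which keeps that basis set, and M06-2X/def2-TZVP, which has another functional and another basis set. What does each of them do to the barrier for this hydrogen transfer? And how high is the barrier at each level?

To begin with the convention, energies are given in electronic energy at B3LYP-D3(BJ)/def2-SVP in the gas phase, unless something else is named, and a barrier is counted from the minimum at the reactant end of the path. In the calculation, set against B3LYP-D3(BJ)/def2-SVP, B3LYP/def2-SVP//B3LYP-D3(BJ)/def2-SVP moves the barrier, counted from the minimum at the reactant end of the path, by 0.6 kcal/mol, which counts as about the same, both in electronic energy in the gas phase. For the second single point, set against B3LYP-D3(BJ)/def2-SVP, M06-2X/def2-TZVP//B3LYP-D3(BJ)/def2-SVP raises the barrier, counted from the minimum at the reactant end of the path, by 2.8 kcal/mol, both in electronic energy in the gas phase. As for the barriers themselves, keeping the structures of the saddle point and of the minima on both sides as B3LYP-D3(BJ)/def2-SVP gave them, the barrier in electronic energy above the minimum at the reactant end of the path in the gas phase is 70.0 kcal/mol at B3LYP-D3(BJ)/def2-SVP, 70.6 kcal/mol at B3LYP/def2-SVP and 72.8 kcal/mol at M06-2X/def2-TZVP.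

What about the other end of the path, where `[H]/N=C(\C)O` and `CC=O` have formed? The geometry's own level has a reaction energy in electronic energy between the minima at the two ends of the path at B3LYP-D3(BJ)/def2-SVP in the gas phase that comes to 18.1 kcal/mol. The first single point comes with a reaction energy in electronic energy between the minima at the two ends of the path at B3LYP/def2-SVP//B3LYP-D3(BJ)/def2-SVP in the gas phase that comes to 16.2 kcal/mol. The second single point comes with a reaction energy in electronic energy between the minima at the two ends of the path at M06-2X/def2-TZVP//B3LYP-D3(BJ)/def2-SVP in the gas phase that comes to 19.3 kcal/mol.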